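`CC(=O)N[c:6]1o[cH:7][cH:5][cH:8]1.[CH2:3]=[CH2:1]`

Notes to self on the ring where everything happens: C6, C8, C5, C7, C1, C3. At the saddle point these reacting atoms form a ring of six atoms. The reaction is `CC(=O)N[c:6]1o[cH:7][cH:5][cH:8]1.[CH2:3]=[CH2:1]>>CC(=O)N[C@@:6]12O[C@@H:7]([CH:5]=[CH:8]1)[CH2:1][CH2:3]2`.

Reading the structures. The furan `CC(=O)N[c:6]1o[cH:7][cH:5][cH:8]1` carries the acetamido group on C6, next to the ring oxygen; C7 is the other carbon next to that oxygen and bears a hydrogen. Ethene is `[CH2:3]=[CH2:1]`. Two bonds form: C6-C3 forms and C7-C1 forms. Inside the furan, C6-C8 drops to a single bond and C5-C7 drops to a single bond, while C8-C5 rises to a double bond. In ethene, C3-C1 drops to a single bond. The product `CC(=O)N[C@@:6]12O[C@@H:7]([CH:5]=[CH:8]1)[CH2:1][CH2:3]2` is bicyclic, with the oxygen bridging C6 and C7.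

The saddle point and the minima on both sides were optimised at B3LYP-D3(BJ)/def2-SVP in the gas phase. Every other level named below is a single point on those geometries.

Questions to keep open while going through the numbers. How high is the barrier at the geometry's own level? What does each other level give for it? What is the reaction energy at each level? Which way, and by how much, is each barrier shifted against the geometry's own level?

Convention before any energy: unless something else is named, an energy here is an electronic energy at B3LYP-D3(BJ)/def2-SVP in the gas phase, and a barrier is counted from the separated molecules.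

Barriers come before anything else: with the saddle point and the minima on both sides kept as optimised at B3LYP-D3(BJ)/def2-SVP, the barrier in electronic energy above the separated molecules in the gas phase comes to 19.3 kcal/mol at B3LYP-D3(BJ)/def2-SVP, 18.5 kcal/mol at B3LYP-D3(BJ)/6-31G(d), 19.1 kcal/mol at M06-2X/6-31G(d), 22.6 kcal/mol at M06-2X/def2-TZVP and 23.0 kcal/mol at ωB97X-D/6-311+G(d,p).

Reaction energies, same order of levels. At the geometry's own level the calculation finds a reaction energy in electronic energy between the separate, relaxed molecules of the two sides at B3LYP-D3(BJ)/def2-SVP in the gas phase that comes to -11.9 kcal/mol. Next comes a reaction energy in electronic energy between the separate, relaxed molecules of the two sides at B3LYP-D3(BJ)/6-31G(d)//B3LYP-D3(BJ)/def2-SVP in the gas phase that comes to -14.8 kcal/mol. Then there is a reaction energy in electronic energy between the separate, relaxed molecules of the two sides at M06-2X/6-31G(d)//B3LYP-D3(BJ)/def2-SVP in the gas phase that comes to -19.0 kcal/mol. The fourth entry is a reaction energy in electronic energy between the separate, relaxed molecules of the two sides at M06-2X/def2-TZVP//B3LYP-D3(BJ)/def2-SVP in the gas phase that comes to -13.8 kcal/mol. The fifth entry is a reaction energy in electronic energy between the separate, relaxed molecules of the two sides at ωB97X-D/6-311+G(d,p)//B3LYP-D3(BJ)/def2-SVP in the gas phase that comes to -17.1 kcal/mol.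

Now the shifts of the barrier, again in that order. Set against B3LYP-D3(BJ)/def2-SVP, B3LYP-D3(BJ)/6-31G(d)//B3LYP-D3(BJ)/def2-SVP moves the barrier, counted from the separated molecules, by 0.8 kcal/mol, which counts as about the same, both in electronic energy in the gas phase. Set against B3LYP-D3(BJ)/def2-SVP, M06-2X/6-31G(d)//B3LYP-D3(BJ)/def2-SVP moves the barrier, counted from the separated molecules, by 0.2 kcal/mol, which counts as about the same, both in electronic energy in the gas phase. Set against B3LYP-D3(BJ)/def2-SVP, M06-2X/def2-TZVP//B3LYP-D3(BJ)/def2-SVP raises the barrier, counted from the separated molecules, by 3.3 kcal/mol, both in electronic energy in the gas phase. Set against B3LYP-D3(BJ)/def2-SVP, ωB97X-D/6-311+G(d,p)//B3LYP-D3(BJ)/def2-SVP raises the barrier, counted from the separated molecules, by 3.7 kcal/mol, both in electronic energy in the gas phase.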